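Read the reactant as drawn, `C[C:8](=[C:7]=O)[CH:3](C)[C:1](N)=O`. C8 carries a methyl group and is double-bonded to C7, the ketene carbon, which in turn holds its oxygen. Next to C8 sits C3, a carbon with one hydrogen and one methyl group, and C3 carries C1, the carbon of the primary amide group. The amide carbon is therefore one atom removed from C8 and two atoms removed from C7.

Both channels take the amide group off C3. In channel 1, `C[C:8](=[C:7]=O)[CH:3](C)[C:1](N)=O>>C[C:8]1([C:1](N)=O)[C:7](=O)[CH:3]1C`, C3-C1 breaks, C1-C8 forms and C3-C7 forms. The product `C[CH:3]1[C:7](=O)[C:8]1(C)[C:1](N)=O` is a three-membered ring ketone made of C3, C7 and C8, with the amide and a methyl group both on C8. In channel 2, `C[C:8](=[C:7]=O)[CH:3](C)[C:1](N)=O>>C/[C:8]([C:7](=O)[C:1](N)=O)=[CH:3]/C`, C3-C1 breaks and C1-C7 forms. The amide carbon is then bonded to the former ketene carbon, C3-C8 rises to a double bond, and C8-C7 drops to a single bond. The product `C/C=C(/C)C(=O)C(N)=O` is an open chain with the ketone carbon and the amide carbon side by side. In each channel the reacting atoms form a ring of four atoms at the transition state.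

What is open? How long are the changing bonds at each saddle point, how far have they changed, and how high is each barrier?

Channel 1 comes up for inspection now. Its optimised saddle point has C3-C7 at 1.53 Å and C1-C8 at 1.80 Å and C3-C1 at 1.71 Å at the transition state of channel 1. A word on the yardstick for bond change: the bond orders are of Wiberg's kind, in the IAO basis, at B3LYP-D3(BJ)/def2-SVP on the data set's geometries. By that yardstick the three forming and breaking bonds have made 58% of their change in bond order on average at the transition state of channel 1. Among the two new bonds, C3-C7 is further along than C1-C8 at the transition state of channel 1. Setting the migrating amide's new bond against its old one, C1-C8 is further along than C3-C1 at the transition state of channel 1.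

Now channel 2. Here the amide carbon sits between C3 and C7, and C3-C1 at the transition state of channel 2, 2.25 Å, is longer than C1-C7, 2.07 Å. On the bond orders, the two forming and breaking bonds have made 55% of their change in bond order on average at the transition state of channel 2.

How do the two saddle points look side by side? On where they stand between reactant and product, the transition state is central in both channels. On how evenly the bonds change, the synchronicity at the transition state of channel 1, 0.75, and that at the transition state of channel 2, 0.76, are about the same.

That brings the energies in, and for these what follows is electronic energy at B3LYP-D3/TZVP in the gas phase wherever nothing else is named, with each barrier counted from the reactant as the data set optimised it on its own. The energies are the RGD1 data set's own, at B3LYP-D3/TZVP; the set assigned each saddle point to its reaction with a trained classifier and reports no path followed from any of them at a DFT level; bond orders and charges are ours, at B3LYP-D3(BJ)/def2-SVP on the data set's geometries. For the two product sides, the reaction energy in electronic energy at B3LYP-D3/TZVP in the gas phase (between the molecules of the two sides, each as the data set optimised it on its own) on channel 1, 18.3 kcal/mol, is higher than that on channel 2, -2.1 kcal/mol.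

The barriers are the remaining question. In the calculation, going from channel 1 to channel 2 lowers the barrier in electronic energy at B3LYP-D3/TZVP in the gas phase (above the reactant as the data set optimised it on its own) by 10.4 kcal/mol, from 82.3 kcal/mol to 71.9 kcal/mol. No winner is named among these channels: the data set holds further channels from this reactant that are not told here.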